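Which bonds have to be made and broken in `C[N+:1](C)(C)[N-:7][C:9](=[O:8])[CH2:5]c1ccccc1F>>C[N:1](C)C.Fc1ccccc1[CH2:5][N:7]=[C:9]=[O:8]`?

C5-N7 has to form, and C5-C9 and N7-N1 have to break. The step drawn here, read from left to right, is a Curtius-type rearrangement of an N-acyl aminimide, the carbon group passing from the acyl carbon to nitrogen as the tertiary amine leaves.

The reactant, `C[N+:1](C)(C)[N-:7][C:9](=[O:8])[CH2:5]c1ccccc1F`, is a neutral molecule with two formal charges on neighbouring atoms: N1 carries the plus charge and three methyl groups, and N7, bonded to N1, carries the minus charge. N7 has one further bond, to the acyl carbon C9. C9 is double-bonded to O8 and single-bonded to C5. C5 is a methylene carbon with two hydrogens, and its remaining bond goes to a benzene ring. That ring has a fluorine on the ring carbon next to the one bearing C5, an ortho arrangement.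

The one reactant gives two products. With N7-N1 broken, trimethylamine, `C[N:1](C)C`, is one of them, and in it N1 is a neutral nitrogen bearing the three methyl groups. The other is the isocyanate `[O:8]=[C:9]=[N:7][CH2:5]c1ccccc1F`. In it C5 is bonded to N7 through the new bond, in place of C9; C9-N7 rises to a double bond, and C9 now bears N7 and O8 and nothing else. N7 has lost its formal minus charge, and neither product carries a formal charge.

One level throughout, B3LYP-D3(BJ)/def2-SVP, gas phase, geometries and harmonic frequencies included; in this class one molecule passes through the saddle point; each barrier is taken from the reactant at its lowest located minimum. Vibrations keep half a quantum each even at absolute zero: the zero-point energy; its change on the way to the saddle point goes into the barrier. This step shows 31.2 kcal/mol as electronic barrier and 27.3 kcal/mol with zero-point energy, hence a correction of -3.9 kcal/mol. The median of the corrections over 33 counted steps of this class is -4.0 kcal/mol; between -4.2 kcal/mol and -3.9 kcal/mol lie four of five; the step told here lies at the upper end of that range. For a further step of the class: its electronic barrier less 4.0 kcal/mol, margin 0.2 kcal/mol: enough in at least four of five counted steps. On this step the rule predicts 27.2 kcal/mol, the calculation finds 27.3 kcal/mol, 0.1 kcal/mol away, inside the margin.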